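In `F[C:9]1=[CH:4][CH:8]=[CH:3][C@H:5]1[SiH3:6]>>F[C@:9]1([SiH3:6])[CH:4]=[CH:8][CH:3]=[CH:5]1` you have one bond to make, Si6-C9, and one to break, Si6-C5. The step drawn here, read from left to right, is a [1,5]-sigmatropic shift of a silyl group around a cyclopentadiene ring.

What do you have on the left of the arrow? A five-membered carbon ring with two double bonds, one between C9 and C4 and one between C8 and C3. The ring has one saturated carbon, C5, and that atom carries a hydrogen and the silyl group. With its two ring neighbours, C3 and C9, C5 has four different groups around it, and the drawing gives it a defined configuration.

What sits at the other end of the new bond? C9 carries a fluorine and no hydrogen, and it stands directly next to C5 in the ring. The silicon therefore passes to the neighbouring ring atom, the one with the fluorine.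

Does anything change on silicon itself? Its three hydrogens stay, and Si6 has one carbon neighbour on each side of the arrow: C5 on the left, C9 on the right.

Which other bonds have to change for every ring carbon to keep four bonds? C5-C3 rises to a double bond, and so does C4-C8. C9-C4 drops to a single bond, and so does C8-C3. The fluorine stays on C9, and C3, C4, C5 and C8 each keep their hydrogen.

What is new on the right, in `F[C:9]1([SiH3:6])[CH:4]=[CH:8][CH:3]=[CH:5]1`? C9 is now the saturated ring carbon, bearing the fluorine and the silyl group on the same atom, and C5 is a doubly bonded carbon with its one hydrogen.

Both barriers are electronic energies in the gas phase, counted from the reactant at its lowest located minimum, on geometries from B3LYP-D3(BJ)/def2-SVP. This step's barrier reads 20.2 kcal/mol at B3LYP/def2-SVP and 19.8 kcal/mol at B3LYP-D3(BJ)/def2-SVP, a move by -0.4 kcal/mol. The 212 steps of its class computed alike show -0.4 kcal/mol in the median for that change, eight of ten between -1.1 kcal/mol and +0.4 kcal/mol: this step lies inside that span. The class's median move, -0.4 kcal/mol, is small: what counts on a next step of this class computed alike is the allowance: the barrier at B3LYP/def2-SVP with the median added came within 0.8 kcal/mol of the barrier at B3LYP-D3(BJ)/def2-SVP in eight of ten or more of these steps. On this step itself 20.2 kcal/mol with the median added gives 19.8 kcal/mol, 0.0 kcal/mol from the 19.8 kcal/mol at B3LYP-D3(BJ)/def2-SVP: within that allowance.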